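Start with the groups at the reacting atoms in the drawing: `CC(C)C[C:2]([C:3](C)=[O:6])=[C:7]=[O:5].C[C:8]#[CH:1]>>CC(C)C[c:2]1[c:3](C)[o:6][c:8](C)[cH:1][c:7]1=[O:5]`. The left-hand molecule is `C[C:3](=[O:6])[C:2](=[C:7]=[O:5])CC(C)C`, and in it C7 is the central carbon of a ketene, with O5 as the ketene oxygen. Next to C7 stands C2, which carries an isobutyl chain and an acetyl group. The acetyl group supplies C3, with its methyl group, and the carbonyl oxygen O6. The other molecule is propyne, `[CH:1]#[C:8]C`: C1 is the alkyne end carrying a hydrogen, and C8 is the alkyne carbon carrying a methyl group. The right-hand side is one molecule, `Cc1cc(=O)c(CC(C)C)c(C)o1`, with a six-membered ring that holds one oxygen.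

As drawn, from left to right, this step is a [4+2] cycloaddition of an alpha-oxoketene with an alkyne to a 4H-pyran-4-one.

Two new bonds appear on the product side. O6-C8 forms, joining the acetyl oxygen to the methyl-bearing alkyne carbon, and C7-C1 forms, joining the ketene carbon to the alkyne end that carries the hydrogen. No pair of atoms bonded on the left comes apart on the right. O6-C3 drops to a single bond, and C2-C7 drops to a single bond. C3-C2 rises to a double bond. C8-C1 drops from a triple bond to a double bond.

The geometries, the harmonic frequencies and the energies all come from one level, B3LYP-D3(BJ)/def2-SVP in the gas phase; throughout this class two molecules become one; a reaction energy here is the product side's energy less the reactant side's, taken between the separate, relaxed molecules of the two sides; 298.15 K, every species an ideal gas at 1 atm. This step's reaction energy is -64.9 kcal/mol in electronic energy and -45.2 kcal/mol in free energy: a correction of +19.7 kcal/mol. Two molecules end as one, so free motion has turned into vibration: the entropy term alone comes to +15.8 kcal/mol; the rest of the correction, +3.9 kcal/mol, is zero-point energy and thermal enthalpy. Across all classes, over 22,021 computed steps in which two molecules become one (none larger than 28 non-hydrogen atoms), the median of the corrections is +18.1 kcal/mol and four in five fall between +16.1 kcal/mol and +19.7 kcal/mol; so a step of no known class is estimated by its electronic reaction energy plus 18.1 kcal/mol, with 2.0 kcal/mol as the margin. That margin comes from the classes counted, most of them cycloadditions, and does not hold for every class: many steps that join two molecules add only about 15 kcal/mol. Among 277 counted steps of this class the median correction is +18.8 kcal/mol; +17.5 kcal/mol to +20.1 kcal/mol holds four in five; this step's own correction lies inside that range. With the class known, add 18.8 kcal/mol to a further step's electronic reaction energy to get the one in free energy, with a margin of 1.3 kcal/mol, that range's farthest reach from its median; it is the correction's spread that the margin measures: how accurate the reaction energy is at this level is another matter. On this step the coarser rule gives -46.8 kcal/mol against -45.2 kcal/mol computed: 1.6 kcal/mol apart, inside the coarser rule's margin of 2.0 kcal/mol. By the class's median, -64.9 kcal/mol plus 18.8 kcal/mol, the estimate for this step is -46.1 kcal/mol: a gap of 0.9 kcal/mol to the computed -45.2 kcal/mol, inside the class's margin of 1.3 kcal/mol; of the two the class's rule lands nearer.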